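`FC(F)[CH2:7][OH:3].CC[N:6]=[C:4](C)C>>FC(F)[CH:7]=[O:3].CC[NH:6][CH:4](C)C`

`FC(F)[CH2:7][OH:3].C[C:4](C)=[N:6]c1ccccc1Cl>>FC(F)[CH:7]=[O:3].C[CH:4](C)[NH:6]c1ccccc1Cl`

The two reactions drawn here belong to one class: read from left to right, each is an uncatalysed transfer of two hydrogens from an alcohol to an imine.

The single change between the two structures stands on N6 of the imine: the ethyl member has an ethyl group there, and the 2-chlorophenyl member has a benzene ring bonded through one ring carbon, with a chlorine atom on the neighbouring ring carbon. Everything else in the drawings is common to both. The alcohol is difluoroethanol: O3 carries H3, and C7 carries O3, H7, a second hydrogen and a carbon with two fluorine atoms. In the imine, C4 is doubly bonded to N6 and also carries two methyl groups. Two bonds form and two break in each reaction, all four of them bonds to hydrogen. H7 passes from carbon to carbon: H7-C7 breaks and H7-C4 forms. H3 passes from oxygen to nitrogen: O3-H3 breaks and H3-N6 forms. C7-O3 rises to a double bond, and C4-N6 drops to a single bond. The changed group is attached directly to N6, an atom that gains a bond, and it lies one atom away from C4. The products are difluoroacetaldehyde, with C7 as the aldehyde carbon, and a secondary amine in which N6 bears the former H3, C4 and the changed group, while C4 bears the former H7 and the two methyl groups.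

At 1.0 kcal/mol or less a gap counts as too close to call; the two barriers have the same kind of zero: the separated molecules; the level B3LYP-D3(BJ)/def2-SVP and the gas phase apply to every barrier here; the geometries come from B3LYP-D3(BJ)/def2-SVP for both kinds of energy, the harmonic frequencies from the same level; to get the zero-point-corrected energy, the harmonic vibrations' zero-point energy is added to the electronic energy.

The ethyl member's barrier stands at 13.3 kcal/mol and the 2-chlorophenyl member's at 16.4 kcal/mol in electronic energy; the gap is 3.1 kcal/mol, and the lower barrier is the ethyl member's.

In the zero-point-corrected energy the calculation gives 12.8 kcal/mol for the ethyl member and 15.3 kcal/mol for the 2-chlorophenyl member; between the two lies a gap of 2.5 kcal/mol, the ethyl member being the lower.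

With the change of the kind of energy the ethyl member's barrier moves by -0.5 kcal/mol and the 2-chlorophenyl member's by -1.1 kcal/mol; the gap between the two, counted as the 2-chlorophenyl member's barrier less the ethyl member's, changes from +3.1 kcal/mol to +2.5 kcal/mol, by 0.6 kcal/mol.

With 192 pairs of 189 reactions of this class counted, a barrier's move has a median size of 1.6 kcal/mol, a gap's move one of 0.2 kcal/mol, and eight of ten gaps move by no more than 0.6 kcal/mol; the order that is called in electronic energy, in 103 pairs, stands in the zero-point-corrected energy in 94, is turned round in none and is too close to call in 9; the class's count takes in this pair too.

If a further pair of this class is in question, take the gap in electronic energy as the estimate of the gap in the zero-point-corrected energy, usually to within 0.6 kcal/mol; against a gap's 0.2 kcal/mol, a barrier's own median move is 1.6 kcal/mol: twice as much or more; how true the harmonic treatment is lies outside these numbers.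

Worked on this pair: a move of 0.6 kcal/mol, within the allowance of 0.6 kcal/mol; the pair's order holds: the ethyl member has the lower barrier in electronic energy and in the zero-point-corrected energy.

How often such an estimate holds was counted on some computed cases of the class; for further cases it may hold less often.

B3LYP-D3(BJ)/def2-SVP puts the electronic barriers too low: on the same geometries ωB97M-V/def2-TZVP gives 25.0 kcal/mol for the ethyl member and 29.3 kcal/mol for the 2-chlorophenyl member.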